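`CC(C)(C)c1cc[c:9]([N:3]=[N+:4]=[N-:1])[n:6]c1`

Two things sit at the reacting end of this pyridine: C9 carries the azide chain through N3, and right next to C9 in the ring stands the ring nitrogen N6. The step as drawn: `CC(C)(C)c1cc[c:9]([N:3]=[N+:4]=[N-:1])[n:6]c1>>CC(C)(C)c1cc[c:9]2[n:3][n:4][n:1][n:6]2c1`. The step drawn here, read from left to right, is an azide-tetrazole ring closure.

Along the chain the atoms run N3, N4, N1. As drawn, N3 is singly bonded to C9 and doubly bonded to N4, and N4 is doubly bonded to N1. N4 carries the formal plus charge, and N1, the chain end, carries the formal minus charge and is bonded to N4 alone. N6 has two ring neighbours, C9 and a ring carbon bearing one hydrogen, and it carries neither a charge nor a hydrogen. C9 bears no hydrogen either. A tert-butyl group sits on the ring carbon para to C9, and that carbon is joined to the ring carbon next to N6. The two remaining ring carbons, each bearing one hydrogen, link C9 to the tert-butyl carbon.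

One new bond is drawn: N6-N1 forms, joining the chain end to the ring nitrogen. C9-N3, single in the reactant as drawn, gains double-bond character. The product is bicyclic: a new five-membered ring of one carbon and four nitrogens shares an edge with the six-membered ring. The formal charges of the azide chain are gone in the product as drawn. N6 now bears three bonds, to C9, to N1 and to its ring carbon, and N1 now has two nitrogen neighbours, N4 and N6.

Electronic energies in the gas phase, barriers from the reactant at its lowest located minimum; both levels on geometries from B3LYP-D3(BJ)/def2-SVP. This step's barrier reads 20.7 kcal/mol at B3LYP/def2-SVP and 20.0 kcal/mol at B3LYP-D3(BJ)/def2-SVP, a move by -0.7 kcal/mol. Its class, 355 steps computed alike, has a median of -0.6 kcal/mol for that change, with eight of ten from -1.0 kcal/mol to -0.5 kcal/mol: this step lies inside that span. The barrier at B3LYP/def2-SVP with the class's median added came within 0.4 kcal/mol of the barrier at B3LYP-D3(BJ)/def2-SVP in eight of ten or more of these steps: allow for as much on a next step of the class. For this step the sum is 20.1 kcal/mol and the barrier at B3LYP-D3(BJ)/def2-SVP 20.0 kcal/mol: 0.1 kcal/mol apart, within the allowance.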